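In `[CH:6]#[N+:8][NH-:2].COC(=O)[C:5](CO)=[CH2:3]>>COC(=O)[C@@:5]1(CO)[CH:6]=[N:8][NH:2][CH2:3]1`, two bonds have to be made, C6-C5 and N2-C3, and no link between two atoms has to break outright.

The step drawn here, read from left to right, is a 1,3-dipolar cycloaddition of a nitrile imine to an alkene.

What stands on the left? The nitrile imine is one molecule: C6 carries one hydrogen and a triple bond to N8, N8 carries the formal positive charge and a single bond to N2, and N2 carries one hydrogen and the formal negative charge. The alkene is the other, with its double bond between C5 and C3. C3 is a methylene end. C5 carries a methyl ester group, joined through its carbonyl carbon, and a hydroxymethyl group.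

What stands on the right? One molecule with no formal charges, built on a five-membered ring of C5, C6, N8, N2 and C3.

What becomes of the multiple bonds? C6-N8 drops to a double bond, and C5-C3 drops to a single bond.

What surrounds C5 on the product side? Its four neighbours are all carbons: C6, C3, the ester carbon and the hydroxymethyl carbon. The product is drawn with one configuration at this centre.

The comparison is of electronic energies in the gas phase; by reaction energy is meant the difference between the separate, relaxed molecules of the two sides; the geometries come from B3LYP-D3(BJ)/def2-SVP and stay the same at both levels.

At M06-2X/def2-TZVP this step's reaction energy is -63.4 kcal/mol; at ωB97M-V/def2-TZVP it is -66.6 kcal/mol; that is a shift of -3.2 kcal/mol.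

For this class (323 counted steps), shifts run from -4.1 kcal/mol to -2.9 kcal/mol in eight cases of ten, with a median of -3.4 kcal/mol; this step, one of those counted, lies inside that span.

Given a further step of the class, take 3.4 kcal/mol off the value at M06-2X/def2-TZVP, and the result estimates that step's reaction energy at ωB97M-V/def2-TZVP, usually to within 0.7 kcal/mol, as far as that span reaches from the median; the margin is on the shift between the two levels alone, not on how accurate either level is.

This step by the rule: -63.4 kcal/mol less 3.4 kcal/mol comes to -66.8 kcal/mol, where ωB97M-V/def2-TZVP gives -66.6 kcal/mol, 0.2 kcal/mol away, inside the margin.

How often such an estimate holds was counted on some computed cases of the class; for further cases it may hold less often.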